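The forecaster reasoned from `C[c:6]1[n:11][n:10][cH:4][n:8][n:5]1.C[Si](C)(C)[C:2]#[CH:3]>>C[Si](C)(C)[C:2]1=[CH:3][C@@H:4]2[N:10]=[N:11][C@@:6]1(C)[N:5]=[N:8]2` that C4 and C6 would be the two ring atoms to take up C2 and C3. As drawn, from left to right, this step is a Diels-Alder reaction of an azine with an alkyne. Partner A is `C[c:6]1[n:11][n:10][cH:4][n:8][n:5]1`, which bears C4, N5, C6, N8, N10 and N11, and partner B is `[CH:3]#[C:2][Si](C)(C)C`, which bears C2 and C3.

Partner A is a six-membered ring of four nitrogen atoms and two carbon atoms. One ring carbon, C6, bears the methyl group, and the other, C4, bears a hydrogen. In partner B, C2 bears the trimethylsilyl group and C3 bears a hydrogen. As drawn, C6-C2 and C4-C3 are the new bonds. C6-N5, C6-N11, N8-C4 and N10-C4 drop to single bonds, N5-N8 and N11-N10 rise to double bonds, and the triple bond C2-C3 ends as a double bond.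

The forecaster reasoned that electrons would run from partner B into the nitrogen-rich ring of partner A. It thought that silicon on C2 would leave C3 as the more nucleophilic end of partner B, probably mistakenly, since in a silylalkyne that end is usually the carbon that bears the silicon. It judged that the trimethylsilyl group would also hinder C2. C4 should be the more electrophilic ring carbon since it carries only a hydrogen. The methyl group on C6 should give a little electron density to the ring and should hinder approach there. The forecaster concluded that C4-C3 should be well advanced at the transition state and that C6-C2 should lag. It guessed a length for each bond from this picture. The forecaster judged partner A only modestly activated by its methyl group (mistakenly, since this donor deactivates the ring for such a reaction), and it judged partner B not strongly polarized. From these two points it inferred a value for the barrier. Bond formation should release a good deal of energy overall, so the transition state should sit early on the path.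

The calculation locates a saddle point with a single imaginary frequency of 454i cm-1. How long are the two forming bonds there? The optimised structure has C6-C2 measuring 2.32 Å at the transition state. The forecast of 2.45 Å for C6-C2 turned out 0.13 Å too long, which counts as a hit. Next to it stands C4-C3 measuring 2.10 Å. The forecast of 2.15 Å for C4-C3 turned out 0.05 Å too long, which counts as a hit. Turning to the motion across the saddle point, C6-C2 makes up 34% of the stretching of the two forming bonds in the imaginary mode, and C4-C3 makes up 66% of the stretching of the two forming bonds in the imaginary mode. For comparison, the path ends with C6-C2 measuring 1.51 Å at the product end of the path and C4-C3 measuring 1.49 Å.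

Lengths are one measure of the bonds, and bond orders are another. The charges are IAO charges and the bond orders are of Wiberg's kind, in the IAO basis, at B3LYP-D3(BJ)/def2-SVP. The forming bonds carry a bond order of 0.27 for C6-C2 at the transition state and a bond order of 0.35 for C4-C3. The bonds of the two partners register the event as well. Partner A carries a bond order of 1.59 for N5-N8 and a bond order of 1.25 for C6-N5, and partner B carries a bond order of 2.51 for C2-C3. How far have the forming bonds come by this point? C6-C2 has made 27% of its change in bond order, and C4-C3 has made 34% of its change in bond order. On average the two forming bonds stand at 31% of their change in bond order. The blind forecast that the transition state would be early holds: the transition state is early.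

The energies come next. Unless something else is named, an energy here is an electronic energy at ωB97X-D/def2-TZVP on geometries from B3LYP-D3(BJ)/def2-SVP in the gas phase and a barrier is counted from the separated molecules. What does each partner pay to reach the saddle point? Partner A shows an electronic distortion energy of partner A of 18.3 kcal/mol at B3LYP-D3(BJ)/def2-SVP in the gas phase. Partner B shows an electronic distortion energy of partner B of 13.1 kcal/mol at B3LYP-D3(BJ)/def2-SVP in the gas phase. Against these stands an electronic interaction energy of -16.7 kcal/mol between the two distorted partners at the transition state at B3LYP-D3(BJ)/def2-SVP in the gas phase. The step as a whole comes to a -32.4 kcal/mol reaction energy in electronic energy between the separate, relaxed molecules of the two sides at ωB97X-D/def2-TZVP//B3LYP-D3(BJ)/def2-SVP in the gas phase. How high, then, is the barrier? With the saddle point and the minima on both sides kept as optimised at B3LYP-D3(BJ)/def2-SVP, the barrier in electronic energy above the separated molecules in the gas phase comes to 14.6 kcal/mol at B3LYP-D3(BJ)/def2-SVP, 13.6 kcal/mol at B3LYP-D3(BJ)/6-31G(d), 19.5 kcal/mol at M06-2X/def2-TZVP, 14.3 kcal/mol at PBE0-D3(BJ)/def2-TZVP and 21.3 kcal/mol at ωB97X-D/def2-TZVP. The blind forecast of 22.0 kcal/mol for the barrier in electronic energy above the separated molecules at ωB97X-D/def2-TZVP//B3LYP-D3(BJ)/def2-SVP in the gas phase turned out 0.7 kcal/mol too high, which counts as a hit.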